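Notes to self on `C/[CH:9]=[C:1](\C)[NH:4][CH:6]=[O:7]`, working from the drawing. C1 carries a methyl group and the nitrogen N4, and its double-bond partner C9 carries the other methyl group and a hydrogen. N4 also bears a hydrogen and the formyl group, with C6 as the formyl carbon and O7 as its oxygen. The labelled form is `C/[CH:9]=[C:1](\C)[NH:4][CH:6]=O`.

Two paths leave this structure, and both use C6. Path 2 is `C/[CH:9]=[C:1](\C)[NH:4][CH:6]=O>>[H]/[N:4]=[C:1](/C)[CH:9](C)[CH:6]=O`. There C6-C9 forms and N4-C6 breaks: the formyl group moves from N4 to C9. N4-C1 rises to a double bond and C1-C9 drops to a single bond. The product is the open chain `[H]/N=C(/C)C(C)C=O`, with no ring in it.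

Path 1 is `C/[CH:9]=[C:1](\C)N[CH:6]=[O:7]>>C[CH:9]1[O:7][CH:6]2N[C:1]21C`. Here the formyl group stays on the nitrogen and adds across the carbon-carbon double bond. C1-C6 and C9-O7 form, while C1-C9 and C6-O7 each drop to a single bond. The product `C[CH:9]1[O:7][CH:6]2N[C:1]12C` has a four-membered ring of C1, C9, O7 and C6, sharing the C1-C6 edge with a three-membered ring that holds the nitrogen.

The forecaster reasoned that the small fused rings of path 1 would already weigh on its transition state. The forecaster thought that C9 would be the nucleophilic carbon of the double bond, and it argued that a new bond at C1 would run against that. The forecaster pictured the nitrogen lone pair on path 2 pushing through C1 toward C9, with C9 attacking the formyl carbon. The open-chain product should bring no such ring burden to the transition state. The forecaster expected that path 2 would have the lower barrier, and it guessed a definite figure for the gap.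

The level is ωB97M-V/def2-TZVP//B3LYP-D3(BJ)/def2-SVP in the gas phase and the energies are given in electronic energy, unless something else is named; a barrier is counted from the minimum at the reactant end of the path. Concerning the order of the barriers, the blind forecast that path 2 would have the lower barrier holds: the barrier in electronic energy above the minimum at the reactant end of the path at ωB97M-V/def2-TZVP//B3LYP-D3(BJ)/def2-SVP in the gas phase on path 1, 87.2 kcal/mol, is higher than that on path 2, 66.6 kcal/mol. The blind forecast of 15.0 kcal/mol for the gap by which path 2 would lie below the other, both barriers taken in electronic energy above the minimum at the reactant end of the path at ωB97M-V/def2-TZVP//B3LYP-D3(BJ)/def2-SVP in the gas phase, came out 5.6 kcal/mol too small. Path 2 is favoured over path 1, of the paths computed, and the barrier in electronic energy above the minimum at the reactant end of the path at ωB97M-V/def2-TZVP//B3LYP-D3(BJ)/def2-SVP in the gas phase of path 2 lies 20.6 kcal/mol below that of path 1.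

Now the saddle points themselves. In both, the reacting atoms form a ring of four atoms: C1, C9, C6 and N4 on path 2, and C1, C9, O7 and C6 on path 1. The bond orders are of Wiberg's kind, in the IAO basis, at B3LYP-D3(BJ)/def2-SVP.

The optimised structure on path 2 has C6-C9 at 2.10 Å and N4-C6 at 1.97 Å at the transition state of path 2. Measured by bond order, C6-C9 has covered 35% of the way to its product bond order, and N4-C6 has covered 67% of the way to its product bond order. Put side by side, at the transition state of path 2, C6-C9 is less advanced than N4-C6.

Turning to path 1, the saddle point shows C1-C6 at 1.66 Å and C9-O7 at 2.07 Å at the transition state of path 1. Here C1-C6 has covered 63% of the way to its product bond order, while C9-O7 has covered 38% of the way to its product bond order. At the transition state of path 1, C1-C6 is further along than C9-O7. As for the place of each saddle point along its path, the transition state is central in both paths.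

Now the products at the far ends of the two paths. The reaction energy in electronic energy between the minima at the two ends of the path at ωB97M-V/def2-TZVP//B3LYP-D3(BJ)/def2-SVP in the gas phase on path 1, 45.1 kcal/mol, is higher than that on path 2, 8.7 kcal/mol.

For comparison, path 2 has a barrier of 69.6 kcal/mol in electronic energy above the minimum at the reactant end of the path at B3LYP-D3(BJ)/def2-SVP in the gas phase on path 2. Path 1 has a barrier of 91.9 kcal/mol in electronic energy above the minimum at the reactant end of the path at B3LYP-D3(BJ)/def2-SVP in the gas phase on path 1.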